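Look at the alkyne as drawn, `CCC[C:8]#[C:5]C`: C5 carries a methyl group and C8 a propyl group. The other partner, `C1C[N+:1]([O-:6])=[CH:7]C1`, is a cyclic nitrone with a ring of five atoms. O6 sits on N1, and C7 is the ring carbon double-bonded to N1. The reaction as drawn is `C1C[N+:1]([O-:6])=[CH:7]C1.CCC[C:8]#[C:5]C>>CCC[C:8]1=[C:5](C)[C@H:7]2CCC[N:1]2[O:6]1`, and two bonds form: C7-C5 and O6-C8.

What is changed? Only the group on C8. In `COC(=O)C[C:8]#[C:5]C` the propyl group gives way to a (methoxycarbonyl)methyl group, an ester held one methylene away from the triple bond. C8 is one of the atoms that takes a new bond, so the change sits directly on a reacting atom.

What would you expect from the structures alone? The forecaster reasoned that the ester would act on the triple bond only inductively, since the methylene would keep it out of conjugation. The forecaster argued that such a group should lower the vacant orbital of the alkyne and should help the partial negative charge on C8 as the carbon-oxygen bond formed. The propyl group was thought to raise the alkyne's levels mildly and offer no such help. The forecaster concluded that the (methoxycarbonyl)methyl member would have the lower barrier, and that the methylene would keep the gap small.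

Here the level is ωB97M-V/def2-TZVP//B3LYP-D3(BJ)/def2-SVP in the gas phase, energies are told in electronic energy and a barrier is measured from the separated molecules, save where something else is named. On the ordering of the two barriers, the blind forecast that the (methoxycarbonyl)methyl member would have the lower barrier holds: the barrier in electronic energy above the separated molecules at ωB97M-V/def2-TZVP//B3LYP-D3(BJ)/def2-SVP in the gas phase for the (methoxycarbonyl)methyl member, 12.0 kcal/mol, is lower than that for the propyl member, 15.3 kcal/mol. From one member to the other, the barrier in electronic energy above the separated molecules at ωB97M-V/def2-TZVP//B3LYP-D3(BJ)/def2-SVP in the gas phase of the propyl member lies 3.3 kcal/mol above that of the (methoxycarbonyl)methyl member. The blind forecast of 1.5 kcal/mol for the gap by which the (methoxycarbonyl)methyl member would lie below the other, both barriers taken in electronic energy above the separated molecules at ωB97M-V/def2-TZVP//B3LYP-D3(BJ)/def2-SVP in the gas phase, came out 1.8 kcal/mol too small, which counts as a hit.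

Now open up the transition states. The bond orders are of Wiberg's kind, in the IAO basis and the charges are IAO charges, at B3LYP-D3(BJ)/def2-SVP. The transition state is early in both members. Which bond do you ask about? O6-C8 forms on the carbon that bears the changed group, and C7-C5 closes at the other end of the triple bond. How do these two stand in the ester case? C7-C5 and O6-C8 are about equally far along at the transition state of the (methoxycarbonyl)methyl member. Set the members side by side and the two members are about the same in the share of its change in bond order that C7-C5 has made, the share of its change in bond order that O6-C8 has made, the charge on C7, the charge on O6 and the charge on C8, all at the transition state.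

What differs, then? Turn to C5, the carbon that carries the methyl group: the charge on C5 at the transition state of the propyl member, -0.13 e, is more negative than that at the transition state of the (methoxycarbonyl)methyl member, -0.10 e. And where does the step end? The reaction energy in electronic energy between the separate, relaxed molecules of the two sides at ωB97M-V/def2-TZVP//B3LYP-D3(BJ)/def2-SVP in the gas phase for the (methoxycarbonyl)methyl member, -51.2 kcal/mol, is lower than that for the propyl member, -48.8 kcal/mol. Here is one more pair of barriers for you to set beside the first: the barrier in electronic energy above the separated molecules at B3LYP-D3(BJ)/def2-SVP in the gas phase for the (methoxycarbonyl)methyl member, 6.6 kcal/mol, is lower than that for the propyl member, 10.5 kcal/mol.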